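Trace the reaction `[CH2:9]=[O+:1][O-:4].C[Si](C)(C)O[CH:2]=[CH2:7]>>C[Si](C)(C)O[C@H:2]1[CH2:9][O:1][O:4][CH2:7]1` along its path, from the reactant end to the product end, and state where the transition state lies and how high the barrier is.

The answer begins with the groups on the reacting atoms. The alkene carbon C2 carries a hydrogen and the oxygen of the trimethylsiloxy group, and that oxygen is bonded to silicon, which holds three methyl groups. Its neighbour C7 is a methylene end with two hydrogens. In the other reactant, C9 is also a methylene end, doubly bonded to O1, the middle atom, which has the formal positive charge. O4 is the terminal oxygen and has the formal negative charge. It has no carbon on it yet.

Reading across the arrow, C9 ends up bonded to C2 and O4 ends up bonded to C7, while O1 stays bonded to both C9 and O4. Two bonds form, C9-C2 and O4-C7. The double bond C2-C7 drops to a single bond, and C9-O1 drops to a single bond as well. The drawn product holds a five-membered ring with two oxygens bonded to each other, and the trimethylsiloxy group stays on one ring carbon.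

As drawn, from left to right, this step is a 1,3-dipolar cycloaddition of a carbonyl oxide to an alkene. The transition state of this step has the endo shape.

Two conventions apply from here on. Energies are given in electronic energy at B3LYP-D3(BJ)/def2-SVP in the gas phase, unless something else is named, and a barrier is counted from the complex of the two partners. Bond orders are Wiberg bond orders in the IAO basis.

Along the path, the pairs to watch are C9 with C2 and O4 with C7: at 26% of the stretch of the path in which the bonds change the electronic energy at B3LYP-D3(BJ)/def2-SVP in the gas phase is 4.1 kcal/mol above the complex of the two partners, with C9-C2 at 2.44 Å (bond order 0.17), O4-C7 at 2.52 Å (0.14).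

Where does the transition state lie? The transition state comes at 34% of the stretch of the path in which the bonds change.

How far have the two forming bonds come there? The two forming bonds have made 22% of their change in bond order at the transition state, on average: by that measure (under 40% early, over 60% late) it is early; where it lies on the way, in per cent of the stretch, is another measure.

How high is the transition state? The calculation gives a barrier of 4.4 kcal/mol in electronic energy above the complex of the two partners at B3LYP-D3(BJ)/def2-SVP in the gas phase, and beside it stands a barrier of 7.1 kcal/mol in electronic energy above the complex of the two partners at ωB97M-V/def2-TZVP//B3LYP-D3(BJ)/def2-SVP in the gas phase.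

Along the path the bonds change in one stage.

Back to the atoms C9, C2, O4 and C7: at 75% of the stretch of the path in which the bonds change the electronic energy at B3LYP-D3(BJ)/def2-SVP in the gas phase is 18.4 kcal/mol below the complex of the two partners, with C9-C2 at 1.77 Å (bond order 0.80), O4-C7 at 1.96 Å (0.70).

At 75% of that stretch the path is not yet at its end: the energy there lies 36.7 kcal/mol above the minimum at the product end of the path. The step has a -55.1 kcal/mol reaction energy in electronic energy between the minima at the two ends of the path at B3LYP-D3(BJ)/def2-SVP in the gas phase.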